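Student: How high is the barrier for opening this four-membered ring, and what does the transition state look like?

Tutor: Let me begin with what a forecaster thought on seeing only the structures. The forecaster reasoned that this should be a fast ring opening. The reactant is `C=[C:9]1[C-:5](O)[C@@H:4](C)[N@@H+:8]1C`. Its ring holds four atoms: C9, C5, C4 and N8. C5 carries a formal negative charge and a hydroxyl group, N8 carries a formal positive charge, a hydrogen and a methyl group, and C4 stands between the two and bears a methyl group. C9 carries a methylene group outside the ring. The product is `C=[C:9](/[C:5](O)=[CH:4]\C)[NH:8]C`, an open chain without formal charges.

Read the change off the drawings. N8-C4 breaks. C5-C4 rises to a double bond. N8 stays attached to C9.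

Now the forecaster's argument. The forecaster pictured the lone pair on C5 pushing toward C4 while the electrons of the breaking bond would stay on nitrogen. It reasoned that the carbanion would be eager to release its charge into a double bond. It thought the positive charge on nitrogen should leave the departing bond already polarised. The forecaster held that opening the small ring and cancelling the two charges should give a strong push toward the product. From that slope the forecaster inferred that the transition state should come early, and that the breaking bond would be stretched only slightly, with the geometry still ring-like. The barrier was expected to be low.

What does the calculation give? Begin with geometry. The ring starts with an N8-C4 distance of 1.54 Å at the reactant end of the path, and the saddle point shows an N8-C4 distance of 1.84 Å at the transition state. The motion across the saddle point has a single imaginary frequency of 658i cm-1. As for the sequence of events, along the path the bonds change in one stage.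

To say how far the bonds have gone we need a convention: charges are IAO charges and bond orders are Wiberg bond orders in the IAO basis, at B3LYP-D3(BJ)/def2-SVP. The calculation finds N8-C4 with a bond order of 0.59 at the transition state, beside C5-C4 with a bond order of 1.19 and C5-C9 with a bond order of 1.29. In terms of progress, N8-C4 has made 34% of its change in bond order. The charges tell where the electrons of the breaking bond are heading. The calculation puts -0.07 e on N8 at the reactant end of the path and 0.02 e on C4. At the saddle point it gives -0.17 e on N8 at the transition state and 0.02 e on C4.

Now the energies, and again a convention comes with them: unless something else is named, an energy here is an electronic energy at ωB97M-V/def2-TZVP on geometries from B3LYP-D3(BJ)/def2-SVP in the gas phase, and a barrier is counted from the minimum at the reactant end of the path. For the ring opening the calculation gives a barrier of 12.6 kcal/mol in electronic energy above the minimum at the reactant end of the path at ωB97M-V/def2-TZVP//B3LYP-D3(BJ)/def2-SVP in the gas phase. For the whole step it gives a reaction energy of -58.0 kcal/mol in electronic energy between the minima at the two ends of the path at ωB97M-V/def2-TZVP//B3LYP-D3(BJ)/def2-SVP in the gas phase.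

That leaves the three guesses, one at a time. On the place of the transition state along the path: the blind forecast that the transition state would be early holds: the transition state is early. On the breaking bond: the blind forecast of 1.90 Å for N8-C4 at the transition state came out 0.06 Å too long, which counts as a hit. On the height of the climb: the blind forecast of 6.0 kcal/mol for the barrier in electronic energy above the minimum at the reactant end of the path at ωB97M-V/def2-TZVP//B3LYP-D3(BJ)/def2-SVP in the gas phase came out 6.6 kcal/mol too low.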